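`C=CC[C@H]1C[C@H:6]2[N:9]=[N:1][C@:8]1(C)[N:3]=[N:2]2`

C8-N3 and N2-C6 are the two bonds that have to break in `C=CC[C@H]1C[C@H:6]2[N:9]=[N:1][C@:8]1(C)[N:3]=[N:2]2>>C=CC[C@H]1C[CH:6]=[N:9][N:1]=[C:8]1C.[N:2]#[N:3]`. No bond has to form between atoms that were apart.

The step drawn here, read from left to right, is a retro-Diels-Alder loss of dinitrogen from the bicyclic adduct of an azine and an alkene.

What is the reactant? `C=CC[C@H]1C[C@H:6]2[N:9]=[N:1][C@:8]1(C)[N:3]=[N:2]2` is a bicycle with C6 and C8 as its bridgeheads, joined by three bridges of two atoms each. Two bridges are nitrogen pairs, N9-N1 and N3-N2, each drawn as a double bond. The third is a carbon pair, a methylene and a ring methine.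

What sits at the reacting atoms? C8 bears a methyl group and is bonded to the methine carbon, which carries an allyl group. C6 bears one hydrogen and is bonded to the methylene carbon. The four nitrogens bear no substituent.

What is new in the products? The N3-N2 bridge departs as dinitrogen, `[N:2]#[N:3]`, and N3-N2 rises to a triple bond. The other product, `C=CC[C@H]1C[CH:6]=[N:9][N:1]=[C:8]1C`, is a six-membered ring. In it, C6-N9 and C8-N1 rise to double bonds and N9-N1 drops to a single bond.

On geometries from B3LYP-D3(BJ)/def2-SVP throughout: electronic energies in the gas phase, with barriers from the reactant at its lowest located minimum. This step's barrier is 10.9 kcal/mol at M06-2X/def2-TZVP and 12.1 kcal/mol at ωB97M-V/def2-TZVP: it moves by +1.2 kcal/mol. The 376 steps of its class computed alike show +1.3 kcal/mol in the median for that change, eight of ten between +1.2 kcal/mol and +1.5 kcal/mol: this step lies at the lower edge of that span. The barrier at ωB97M-V/def2-TZVP of a next step computed alike is estimated by its barrier at M06-2X/def2-TZVP with the class's median added, give or take 0.2 kcal/mol: the sum lay that near in eight of ten or more of the steps counted. This step itself: 10.9 kcal/mol at M06-2X/def2-TZVP against 12.1 kcal/mol at ωB97M-V/def2-TZVP, 1.2 kcal/mol apart; with the median added 12.2 kcal/mol, 0.1 kcal/mol apart: within the allowance. This step belongs to the 376 steps counted.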